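`Cl[C:7]([CH:8]=[C:4]=[O:10])=[O:9].COC[CH:2]=[O:3]`

The question is what happens to the barrier of this ring closure when the hydrogen on C2 of the carbonyl partner is replaced by a methoxymethyl group.

The reaction is drawn as `Cl[C:7]([CH:8]=[C:4]=[O:10])=[O:9].COC[CH:2]=[O:3]>>COC[C@H:2]1[O:9][C:7](Cl)=[CH:8][C:4](=[O:10])[O:3]1`. In `[O:10]=[C:4]=[CH:8][C:7](=[O:9])Cl`, C7 bears the chlorine and the carbonyl oxygen O9, C8 bears one hydrogen, and C4 is the ketene carbon, doubly bonded to C8 and to O10. The carbonyl partner is `COC[CH:2]=[O:3]` in the methoxymethyl member and `[CH2:2]=[O:3]` in the hydrogen member. Two bonds form, O9-C2 and C4-O3. The group that is changed sits on C2, an atom that gains a bond, and O3 stands next to it.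

From the structures one would expect the hydrogen member to keep C2 at its most electrophilic. The forecaster reasoned that the carbon of the methoxymethyl group would reduce the electrophilicity of C2. It expected the same group to shield C2 from O9 in the ring closure. The forecaster expected a slight gain in the nucleophilicity of O3 to count for less. The forecaster concluded that the hydrogen member would have the lower barrier, and it guessed the size of the gap as well.

The level is ωB97M-V/def2-TZVP//B3LYP-D3(BJ)/def2-SVP in the gas phase and the energies are given in electronic energy, unless something else is named; a barrier is counted from the separated molecules. The blind forecast that the hydrogen member would have the lower barrier does not hold: the barrier in electronic energy above the separated molecules at ωB97M-V/def2-TZVP//B3LYP-D3(BJ)/def2-SVP in the gas phase for the hydrogen member, 5.1 kcal/mol, is higher than that for the methoxymethyl member, 3.2 kcal/mol. On the size of the gap, the blind forecast of 2.5 kcal/mol for the gap by which the hydrogen member would lie below the other, both barriers taken in electronic energy above the separated molecules at ωB97M-V/def2-TZVP//B3LYP-D3(BJ)/def2-SVP in the gas phase, came out 4.4 kcal/mol too large. Between the two members, the barrier in electronic energy above the separated molecules at ωB97M-V/def2-TZVP//B3LYP-D3(BJ)/def2-SVP in the gas phase of the methoxymethyl member lies 1.9 kcal/mol below that of the hydrogen member.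

What do the two transition states look like, bond by bond? The group that was changed stands on C2, and O9-C2 is the bond to ask about next. In the optimised structures, O9-C2 at the transition state of the methoxymethyl member, 2.20 Å, is longer than that bond at the transition state of the hydrogen member, 2.16 Å. By bond order is meant the Wiberg bond order in the IAO basis, at B3LYP-D3(BJ)/def2-SVP. On that measure, the share of its change in bond order that O9-C2 has made at the transition state of the hydrogen member, 20%, and that at the transition state of the methoxymethyl member, 17%, are about the same.

C4-O3 is the other new bond, and its O3 is the neighbour of C2. For this bond the calculation finds that C4-O3 at the transition state of the hydrogen member, 1.95 Å, is longer than that bond at the transition state of the methoxymethyl member, 1.83 Å. Measured by bond order, the share of its change in bond order that C4-O3 has made at the transition state of the methoxymethyl member, 40%, is larger than that at the transition state of the hydrogen member, 30%.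

Each member can then be read on its own. Inside the hydrogen member, O9-C2 at the transition state of the hydrogen member, 2.16 Å, is longer than C4-O3, 1.95 Å. Inside the methoxymethyl member, O9-C2 at the transition state of the methoxymethyl member, 2.20 Å, is longer than C4-O3, 1.83 Å, and at the transition state of the methoxymethyl member, C4-O3 is further along than O9-C2. On the position of the saddle point along the path, the transition state is early in both members.

The step ends in the ring-closed products `COC[C@@H]1OC(=O)C=C(Cl)O1` and `O=C1C=C(Cl)OCO1`. For these two, the reaction energy in electronic energy between the separate, relaxed molecules of the two sides at ωB97M-V/def2-TZVP//B3LYP-D3(BJ)/def2-SVP in the gas phase for the hydrogen member, -25.1 kcal/mol, is lower than that for the methoxymethyl member, -23.1 kcal/mol. The barrier in electronic energy above the separated molecules at B3LYP-D3(BJ)/def2-SVP in the gas phase for the hydrogen member, 0.4 kcal/mol, is higher than that for the methoxymethyl member, -1.5 kcal/mol.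

And the C4-O3 distance at the transition state, how does it go with the barrier in this pair?

In this pair the lower barrier in electronic energy above the separated molecules at ωB97M-V/def2-TZVP//B3LYP-D3(BJ)/def2-SVP in the gas phase goes with the shorter C4-O3 distance at the transition state.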